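`CCC[C@:3]1(c2ccccc2)[CH2:5][C:2](=O)[O:8]1`

A: C3 carries a phenyl ring and a propyl group and is bonded to the ring oxygen O8, while C5 is a methylene between C3 and the carbonyl carbon C2. The drawn lactone ring has four atoms. The step as drawn: `CCC[C@:3]1(c2ccccc2)[CH2:5][C:2](=O)[O:8]1>>CCC[C:3](c1ccccc1)=[CH2:5].O=[C:2]=[O:8]`. As drawn, from left to right, this step is a loss of carbon dioxide from a beta-lactone ([2+2] cycloreversion to an alkene).

B: Which bonds go?

A: C5-C2 breaks and C3-O8 breaks. C5-C3 rises to a double bond, and O8-C2 rises to a double bond.

B: What would one expect from the structures alone?

A: The forecaster reasoned that the phenyl ring on C3 should delocalize a developing positive charge. It reasoned that the propyl group should help there too. Breaking two sigma bonds in one step would still cost energy. The forbidden-type geometry should add to that cost.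

B: And the energy of the whole step?

A: The forecaster expected the ring opening, the stable carbon dioxide and the conjugation of the new double bond with the phenyl ring to make the step release energy. Exchanging two sigma bonds for two pi bonds should offset part of that.

B: So how high is the barrier?

A: The level is ωB97M-V/def2-TZVP//B3LYP-D3(BJ)/def2-SVP in the gas phase and the energies are given in electronic energy, unless something else is named; a barrier is counted from the reactant at its lowest located minimum. The calculation finds a barrier of 38.0 kcal/mol in electronic energy above the reactant at its lowest located minimum at ωB97M-V/def2-TZVP//B3LYP-D3(BJ)/def2-SVP in the gas phase. The blind forecast of 34.0 kcal/mol for the barrier in electronic energy above the reactant at its lowest located minimum at ωB97M-V/def2-TZVP//B3LYP-D3(BJ)/def2-SVP in the gas phase lies 4.0 kcal/mol under the calculated value.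

B: That is bare electronic energy. What comes next?

A: The first correction gives a barrier of 36.2 kcal/mol in electronic energy with zero-point energy above the reactant at its lowest located minimum at ωB97M-V/def2-TZVP//B3LYP-D3(BJ)/def2-SVP in the gas phase. The next rung is a barrier of 36.5 kcal/mol in enthalpy above the reactant at its lowest located minimum at ωB97M-V/def2-TZVP//B3LYP-D3(BJ)/def2-SVP in the gas phase. Then comes a barrier of 35.6 kcal/mol in free energy (harmonic, 1 atm) above the reactant at its lowest located minimum at ωB97M-V/def2-TZVP//B3LYP-D3(BJ)/def2-SVP in the gas phase. Changing the standard state gives a barrier of 35.6 kcal/mol in free energy (harmonic, 1 M) above the reactant at its lowest located minimum at ωB97M-V/def2-TZVP//B3LYP-D3(BJ)/def2-SVP in the gas phase.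

B: And the low modes?

A: The treatment after Grimme places each vibration's entropy between that of a harmonic oscillator and that of a free rotor, the softer vibration lying closer to the rotor, while zero-point energy and enthalpy stay harmonic. That treatment yields a barrier of 35.8 kcal/mol in free energy (low modes after Grimme, 1 atm) above the reactant at its lowest located minimum at ωB97M-V/def2-TZVP//B3LYP-D3(BJ)/def2-SVP in the gas phase. Its counterpart for the other standard state is a barrier of 35.8 kcal/mol in free energy (low modes after Grimme, 1 M) above the reactant at its lowest located minimum at ωB97M-V/def2-TZVP//B3LYP-D3(BJ)/def2-SVP in the gas phase.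

B: What about other functionals on the same geometries?

A: The barrier in electronic energy above the reactant at its lowest located minimum in the gas phase, always with the saddle point and the minima on both sides as optimised at B3LYP-D3(BJ)/def2-SVP, comes to 31.4 kcal/mol at B3LYP-D3(BJ)/def2-SVP, 41.2 kcal/mol at M06-2X/6-31G(d), 35.7 kcal/mol at ωB97X-D/6-311+G(d,p), 36.2 kcal/mol at ωB97X-D/def2-TZVP and 38.0 kcal/mol at ωB97M-V/def2-TZVP.

B: And set against the functional that made the geometries?

A: In electronic energy in the gas phase, the change from B3LYP-D3(BJ)/def2-SVP to M06-2X/6-31G(d)//B3LYP-D3(BJ)/def2-SVP raises the barrier, counted from the reactant at its lowest located minimum, by 9.7 kcal/mol. Then, in electronic energy in the gas phase, the change from B3LYP-D3(BJ)/def2-SVP to ωB97X-D/6-311+G(d,p)//B3LYP-D3(BJ)/def2-SVP raises the barrier, counted from the reactant at its lowest located minimum, by 4.2 kcal/mol. Finally, in electronic energy in the gas phase, the change from B3LYP-D3(BJ)/def2-SVP to ωB97X-D/def2-TZVP//B3LYP-D3(BJ)/def2-SVP raises the barrier, counted from the reactant at its lowest located minimum, by 4.8 kcal/mol.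

B: Where does the step lead?

A: The path closes with a reaction energy of -13.2 kcal/mol in electronic energy between the minima at the two ends of the path at ωB97M-V/def2-TZVP//B3LYP-D3(BJ)/def2-SVP in the gas phase. The optimising functional has a reaction energy of -16.6 kcal/mol in electronic energy between the minima at the two ends of the path at B3LYP-D3(BJ)/def2-SVP in the gas phase. The separated pair shows a reaction energy of -6.4 kcal/mol in electronic energy between the separate, relaxed molecules of the two sides at ωB97M-V/def2-TZVP//B3LYP-D3(BJ)/def2-SVP in the gas phase. As for the separated pair, the blind forecast of -19.0 kcal/mol for the reaction energy in electronic energy between the separate, relaxed molecules of the two sides at ωB97M-V/def2-TZVP//B3LYP-D3(BJ)/def2-SVP in the gas phase lies 12.6 kcal/mol under the calculated value.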